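Which bonds change when this sulfilimine gives ethene, and what sits at the atoms that react?

The groups on the reacting atoms can be read straight off the reaction as drawn: `CC[S@@:7]([CH2:8][CH3:3])=[N:5]C(=O)c1cc(F)cc(F)c1>>[CH2:3]=[CH2:8].CC[S:7][NH:5]C(=O)c1cc(F)cc(F)c1`.

As drawn, from left to right, this step is a syn elimination of a sulfilimine over five centres, the nitrogen taking the beta hydrogen, giving an alkene and a sulfenamide.

In the reactant, the sulfur atom S7 bears two ethyl groups and a double bond to N5. One of these ethyl groups is the reacting one: C8 is its methylene carbon, bonded to S7, and C3 is its methyl end, which carries H3. Besides S7, the only partner of N5 is an acyl group. The carbonyl carbon of that group is bonded directly to N5 and to a benzene ring, and the ring carries a fluorine at each of the two positions meta to the carbonyl group. N5 has no hydrogen in the reactant.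

Two bonds break, H3-C3 and C8-S7, and one bond forms, H3-N5: H3 passes from C3 to N5. C3-C8 rises to a double bond, and these two carbons leave as ethene. The other product is the sulfenamide, in which S7 carries the remaining ethyl group and a single bond to N5, and N5 carries the former H3 and the acyl group.

All barriers rest on electronic energies from B3LYP-D3(BJ)/def2-SVP; each barrier stands above the reactant at its lowest located minimum; a solvent model enters by single points alone, on the geometries optimised in the gas phase.

From the gas phase to a conductor-like polarizable continuum model of acetonitrile this step's barrier goes from 26.1 kcal/mol to 29.4 kcal/mol, and the shift is +3.3 kcal/mol.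

In the class as counted, 75 steps, the shift of the barrier has +3.2 kcal/mol as its median and +1.2 kcal/mol to +4.6 kcal/mol as the span of eight in ten; this step is one of the counted; it lies within that span.

When a further step of the class is taken up, to get the barrier in the conductor-like model of acetonitrile, add 3.2 kcal/mol to the one in the gas phase, plus or minus 2.0 kcal/mol, the span's greatest distance from the median; that margin is on the change of medium alone; at 2.0 kcal/mol the margin is over half of the median's 3.2 kcal/mol: the rule says which way the barrier shifts rather than how far.

This step's barrier by the rule is 26.1 kcal/mol plus 3.2 kcal/mol, which is 29.3 kcal/mol; in the conductor-like model of acetonitrile the calculation finds 29.4 kcal/mol; the gap, 0.1 kcal/mol, lies inside the margin; without the 3.2 kcal/mol of the rule the gap is 3.3 kcal/mol. B3LYP-D3(BJ)/def2-SVP puts this step's gas-phase barrier too low: on the same geometries ωB97M-V/def2-TZVP gives 37.4 kcal/mol.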